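What happens in the step `C[N+:1]([BH3-:5])=[C:6](C1OCCO1)C1OCCO1>>C[N:1]([BH2:5])[CH:6](C1OCCO1)C1OCCO1`, and how high is its barrier? C6 carries two dioxolane rings and is joined by a double bond to N1, and N1 carries a methyl group and the boron atom B5, which holds three hydrogens, H5 among them. Each dioxolane ring has five atoms, two of them oxygen, and its point of attachment is the carbon between those two oxygens. The step drawn here, read from left to right, is a hydride shift from boron to carbon in the Lewis adduct of a borane and an imine. The step starts from the Lewis adduct of the borane and the imine, and the B-N bond stays; the saddle point and the path are computed here for that adduct alone, in the gas phase. In the reactant, N1 bears the formal positive charge and B5 the formal negative charge. C6 holds no hydrogen of its own: its neighbours are N1 and the two ring carbons. B5 and C6 are both bonded to N1 and are not bonded to each other. The B5-H5 bond breaks and the new bond H5-C6 forms, and in the same step C6-N1 drops to a single bond. Both formal charges are gone in the product. There C6 bears the former H5 beside its two rings, N1 has three single bonds, and B5 holds two hydrogens. Electronic energies in the gas phase, barriers from the reactant at its lowest located minimum; both levels on geometries from B3LYP-D3(BJ)/def2-SVP. Between B3LYP/def2-SVP and B3LYP-D3(BJ)/def2-SVP this step's barrier moves by -0.6 kcal/mol: from 25.5 kcal/mol to 24.9 kcal/mol. In its class the 108 steps computed alike have a median move of 0.0 kcal/mol; eight of ten are found in the span from -0.5 kcal/mol to +0.6 kcal/mol: this step lies under the lower end of that span. In the median the class hardly moves, by 0.0 kcal/mol: what matters is the allowance; for a next step computed alike expect the barrier at B3LYP-D3(BJ)/def2-SVP within 0.6 kcal/mol of its barrier at B3LYP/def2-SVP plus the class's median: for eight of ten or more of the counted steps the allowance was enough. Taken as it is, this step's barrier at B3LYP/def2-SVP misses the one at B3LYP-D3(BJ)/def2-SVP by 0.6 kcal/mol; the sum comes to 25.5 kcal/mol with the median, 0.6 kcal/mol away: within the allowance; the allowance is the longer of the span's two sides from the median, so a step beyond the end nearer the median can still lie within the allowance. The 108 steps counted include this step.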